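How does this tetrazine take up the alkyne, and how high is the barrier?

Look at the reacting atoms as drawn: `Clc1ccccc1-[c:9]1[n:10][n:6][cH:1][n:8][n:5]1.CO[C:2]#[CH:11]>>CO[C:2]1=[CH:11][C@:9]2(c3ccccc3Cl)[N:10]=[N:6][C@H:1]1[N:8]=[N:5]2`.

The step drawn here, read from left to right, is a Diels-Alder reaction of an azine with an alkyne.

One molecule is a tetrazine, a six-membered ring that runs C9, N10, N6, C1, N8, N5, with four nitrogens and two carbons. C9 carries a phenyl ring with a chlorine on the carbon next to the point of attachment, and its ring neighbours are N10 and N5. C1, opposite C9 in the ring, carries a hydrogen, and its ring neighbours are N6 and N8. The other molecule is methoxyacetylene, a terminal alkyne: C2 carries the methoxy group through oxygen, and C11 carries a hydrogen.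

Two bonds form, and both join the alkyne to the ring. C9-C11 links the chlorophenyl-bearing carbon to the hydrogen-bearing end of the alkyne. C1-C2 links the ring's hydrogen-bearing carbon to the methoxy-bearing end. The triple bond C11-C2 drops to a double bond. In the ring, C9-N5, C9-N10, N8-C1 and N6-C1 each drop to a single bond. N5-N8 rises to a double bond, and N10-N6 rises to a double bond as well.

The product `CO[C:2]1=[CH:11][C@:9]2(c3ccccc3Cl)[N:10]=[N:6][C@H:1]1[N:8]=[N:5]2` is a bicycle: C9 and C1 are bridgeheads, joined by three two-atom bridges, N10-N6, N5-N8 and C11-C2, each with a double bond. C9 now bears the chlorophenyl group, N10, N5 and C11, all by single bonds; C1 bears its hydrogen, N6, N8 and C2 in the same way.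

The two barriers told here count from the separated molecules; in this class two molecules meet at the saddle point; all at B3LYP-D3(BJ)/def2-SVP, geometries and harmonic frequencies too, as ideal gases at 298.15 K and 1 atm each. Three terms lead from the electronic barrier to the free energy of activation: zero-point energy, thermal enthalpy, and minus the temperature times the entropy, each as a change. In electronic energy the barrier is 10.8 kcal/mol, in free energy 25.1 kcal/mol: this step's correction comes to +14.3 kcal/mol. By itself the entropy term is +14.1 kcal/mol: two molecules that moved freely are one unit at the saddle point, and that motion is now vibration. Four in five corrections among 182 counted steps of this class fall between +12.5 kcal/mol and +16.4 kcal/mol; the median is +14.5 kcal/mol; the step told here lies inside that range. Add 14.5 kcal/mol to a further step's electronic barrier to estimate its barrier in free energy; of the class's counted steps at least four in five lay within the margin, 2.0 kcal/mol. Here: 25.3 kcal/mol by the sum, 25.1 kcal/mol by the calculation: 0.2 kcal/mol apart, inside the margin.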